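In `CCC[N-:3]/[N+:5](C)=[N:7]/C` three nitrogens stand in a chain: N3 carries a propyl group and the formal negative charge, the central N5 carries a methyl group and the formal positive charge, and N7, joined to N5 by a double bond, carries a second methyl group. In `C[C:1]#[CH:8]` the triple bond joins C1, which bears a methyl group, to C8, which bears a hydrogen. Both ends of the nitrogen chain have a substituent of their own, and the two alkyne carbons differ as well. With labels on the reacting atoms, the step as drawn is `CCC[N-:3]/[N+:5](C)=[N:7]/C.C[C:1]#[CH:8]>>CCC[N:3]1[N:5](C)[N:7](C)[C:1](C)=[CH:8]1`. As drawn, from left to right, this step is a 1,3-dipolar cycloaddition of an azimine to an alkyne. Two bonds form, N7-C1 and N3-C8. The nitrogen N7 with its methyl group goes to the methyl-bearing carbon C1, and the propyl-bearing nitrogen N3 goes to C8, the carbon with the hydrogen. N5 takes part in neither new bond and stands in the ring between N3 and N7, so the drawn product holds a ring of five atoms: N3, N5, N7, C1 and C8. N7-N5 drops to a single bond. C1-C8 is drawn as a triple bond in the alkyne and as a double bond in the ring. The formal charges on N3 and N5 are gone from the drawn product.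

What the drawing leaves open is the course along the path: the position of the transition state, its height, and how far the forming bonds have come there. For all that comes, unless something else is named, an energy here is an electronic energy at B3LYP-D3(BJ)/def2-SVP in the gas phase and a barrier is counted from the complex of the two partners. The bond orders are of Wiberg's kind, in the IAO basis. At the four atoms N7, C1, N3 and C8, once 1% of the stretch of the path in which the bonds change lies behind, the electronic energy at B3LYP-D3(BJ)/def2-SVP in the gas phase has come to 9.9 kcal/mol above the complex of the two partners; N7-C1 measures 2.67 Å (bond order 0.05), N3-C8 measures 2.57 Å (0.06). Where does the transition state lie? The transition state comes at 42% of the stretch of the path in which the bonds change. How high does that point stand? The calculation gives an 18.3 kcal/mol barrier in electronic energy above the complex of the two partners at B3LYP-D3(BJ)/def2-SVP in the gas phase, and beside it stands a 21.2 kcal/mol barrier in electronic energy above the complex of the two partners at ωB97M-V/def2-TZVP//B3LYP-D3(BJ)/def2-SVP in the gas phase. How far have the two forming bonds come there? Early or late is judged here by the bond orders: on average the two forming bonds have come 32% of their way at the transition state (early under 40%, late over 60%), which makes it early; the place on the way, in per cent of the stretch, is a second measure. The path has a single stage. Again at N7, C1, N3 and C8, once 77% of the stretch of the path in which the bonds change lies behind, the electronic energy at B3LYP-D3(BJ)/def2-SVP in the gas phase has come to 3.2 kcal/mol below the complex of the two partners; N7-C1 measures 1.83 Å (bond order 0.75), N3-C8 measures 1.70 Å (0.85). The point at 77% of that stretch is not the path's end: its energy stands 40.9 kcal/mol above the minimum at the product end of the path. The calculation assigns the step a -44.1 kcal/mol reaction energy in electronic energy between the minima at the two ends of the path at B3LYP-D3(BJ)/def2-SVP in the gas phase.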